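The structures of `C[C:3](C)=[N+:1]=[N-:2].c1cncc(C[C:4]#[CH:9])c1>>C[C:3]1(C)[N:1]=[N:2][CH:9]=[C:4]1Cc1cccnc1` show two methyl groups on C3, the carbon of the diazo unit. N1 joins C3 to the terminal nitrogen N2. C4, the internal alkyne carbon, bears a methylene group linked to a pyridine ring, and C9 is the terminal alkyne carbon with its one hydrogen. Two bonds form, C3-C4 and N2-C9. C3-N1 drops to a single bond, and C4-C9 drops from a triple to a double bond. The product holds a five-membered ring. The step drawn here, read from left to right, is a 1,3-dipolar cycloaddition of a diazo compound to an alkyne.

The forecaster reasoned that the two methyl groups on C3 would raise the energy of the dipole's highest occupied orbital. It expected this to make the dipole more reactive and so to ease the barrier. It also expected the same groups to cancel part of that gain at the carbon that must reach C4. The forecaster judged the pyridine ring to be insulated from the triple bond by the methylene group. It expected only a weak inductive pull on the alkyne. The forecaster inferred the height of the barrier from these points. For the overall energy, the forecaster reasoned that two pi bonds would be traded for two new sigma bonds. It expected the loss of the high-energy dipole to add to the driving force. The forecaster concluded that the step should release a great deal of energy.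

To put numbers on the step, the level is ωB97M-V/def2-TZVP//B3LYP-D3(BJ)/def2-SVP in the gas phase, the energies are given in electronic energy and a barrier is counted from the separated molecules, unless something else is named. The saddle point then stands at a 12.7 kcal/mol barrier at ωB97M-V/def2-TZVP//B3LYP-D3(BJ)/def2-SVP in the gas phase, in electronic energy, above the separated molecules. The blind forecast of 14.0 kcal/mol for the barrier in electronic energy above the separated molecules at ωB97M-V/def2-TZVP//B3LYP-D3(BJ)/def2-SVP in the gas phase proved 1.3 kcal/mol too high, which counts as a hit.

The vibrational corrections come one at a time. The first brings a 13.9 kcal/mol barrier at ωB97M-V/def2-TZVP//B3LYP-D3(BJ)/def2-SVP in the gas phase, in electronic energy with zero-point energy, above the separated molecules. Next comes a 13.3 kcal/mol barrier at ωB97M-V/def2-TZVP//B3LYP-D3(BJ)/def2-SVP in the gas phase, in enthalpy, above the separated molecules. The step to free energy arrives at a 27.1 kcal/mol barrier at ωB97M-V/def2-TZVP//B3LYP-D3(BJ)/def2-SVP in the gas phase, in free energy (harmonic, 1 atm), above the separated molecules. A separate treatment of the low modes yields a 27.7 kcal/mol barrier at ωB97M-V/def2-TZVP//B3LYP-D3(BJ)/def2-SVP in the gas phase, in free energy (low modes after Grimme, 1 atm), above the separated molecules. The standard state of a free energy for dissolved species is the reference concentration at which each species is counted, and it takes the place of the reference pressure of a gas. On that footing the harmonic route yields a 25.2 kcal/mol barrier at ωB97M-V/def2-TZVP//B3LYP-D3(BJ)/def2-SVP in the gas phase, in free energy (harmonic, 1 M), above the separated molecules. The low-mode route yields a 25.8 kcal/mol barrier at ωB97M-V/def2-TZVP//B3LYP-D3(BJ)/def2-SVP in the gas phase, in free energy (low modes after Grimme, 1 M), above the separated molecules.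

The separated molecules are one possible zero, and the complex that the two molecules form is another. This second zero gives a 19.3 kcal/mol barrier at ωB97M-V/def2-TZVP//B3LYP-D3(BJ)/def2-SVP in the gas phase, in electronic energy, above the complex of the two partners. For free energy, the same zero gives a 20.8 kcal/mol barrier at ωB97M-V/def2-TZVP//B3LYP-D3(BJ)/def2-SVP in the gas phase, in free energy (low modes after Grimme, 1 atm), above the complex of the two partners. Counted from the complex of the two partners the barrier in electronic energy at B3LYP-D3(BJ)/def2-SVP in the gas phase is 8.8 kcal/mol higher than counted from the separated molecules. Keep basis-set superposition in mind: with a double-zeta basis, partners that sit close use each other's basis functions, so the complex and the saddle point both come out a few kcal/mol too low relative to the separated molecules.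

What remains is where the step leads. The two sides differ by a reaction energy of -60.9 kcal/mol at ωB97M-V/def2-TZVP//B3LYP-D3(BJ)/def2-SVP in the gas phase, in electronic energy, between the separate, relaxed molecules of the two sides. The blind forecast of -48.0 kcal/mol for the reaction energy in electronic energy between the separate, relaxed molecules of the two sides at ωB97M-V/def2-TZVP//B3LYP-D3(BJ)/def2-SVP in the gas phase proved 12.9 kcal/mol too high. The path has a reaction energy of -54.2 kcal/mol at ωB97M-V/def2-TZVP//B3LYP-D3(BJ)/def2-SVP in the gas phase, in electronic energy, between the minima at the two ends of the path. The geometry method has a reaction energy of -48.9 kcal/mol at B3LYP-D3(BJ)/def2-SVP in the gas phase, in electronic energy, between the minima at the two ends of the path.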